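The groups at the reacting atoms can be read off the drawing: `C1CC1[CH2:9][OH:4].CC/[CH:6]=[N:7]/C>>C1CC1[CH:9]=[O:4].CC[CH2:6][NH:7]C`. As drawn, from left to right, this step is an uncatalysed transfer of two hydrogens from an alcohol to an imine. On the left stands the alcohol `[OH:4][CH2:9]C1CC1`, whose C9 bears a cyclopropyl group, one unnamed hydrogen, H9 and the hydroxyl oxygen O4, which in turn carries H4. Beside it stands the imine `CC/[CH:6]=[N:7]/C`, in which C6 bears an ethyl group and one unnamed hydrogen and is doubly bonded to N7, and N7 carries a methyl group. On the right stand the aldehyde `[O:4]=[CH:9]C1CC1`, with the cyclopropyl group on the carbonyl carbon C9, and the secondary amine `CC[CH2:6][NH:7]C`, in which N7 bears the former H4 and joins the methyl group to a propyl chain attached through C6. C9 and O4 are neighbours in the alcohol, as C6 and N7 are in the imine. H9 passes from C9 to C6: H9-C9 breaks and H9-C6 forms. H4 passes from O4 to N7: O4-H4 breaks and H4-N7 forms. C9-O4 rises to a double bond, and C6-N7 drops to a single bond. Reaction energies are differences between the separate, relaxed molecules of the two sides; only the level of the energy changes: the geometries are those of B3LYP-D3(BJ)/def2-SVP; the energies are electronic, in the gas phase. This step's reaction energy reads -7.7 kcal/mol at B3LYP-D3(BJ)/def2-SVP and -5.6 kcal/mol at ωB97M-V/def2-TZVP: a shift of +2.1 kcal/mol. For this class (168 counted steps), the shift has a median of +1.7 kcal/mol, eight of ten from +0.2 kcal/mol to +2.8 kcal/mol; this step, one of those counted, lies inside that span. With a further step of this class in hand, the estimate of the reaction energy at ωB97M-V/def2-TZVP is the value at B3LYP-D3(BJ)/def2-SVP plus 1.7 kcal/mol, with a margin of 1.5 kcal/mol, as far as that span reaches from the median; that margin is on the change of level alone. On this step: -7.7 kcal/mol plus 1.7 kcal/mol gives -6.0 kcal/mol, against -5.6 kcal/mol at ωB97M-V/def2-TZVP, 0.4 kcal/mol away, inside the margin.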